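The question is which atoms and bonds take part in the step below, and what the calculation gives for its barrier. On the left, `C[N:3]=[C:9]=Nc1ccc(Cl)cc1` has a methyl group on N3 and a chlorophenyl group on the other nitrogen, and C9 stands between the two nitrogens with no further substituent. Its partner `C[C:2](=[O:8])[OH:7]` has a methyl group on C2, which also holds O8 by a double bond and O7 by a single bond, and H7 is bonded to O7. On the right stands `C[NH:3]/[C:9](=N/c1ccc(Cl)cc1)[O:8][C:2](C)=[O:7]`. All three species are drawn neutral.

The step drawn here, read from left to right, is an addition of a carboxylic acid to a carbodiimide over a ring of six, giving the O-acylisourea.

Two bonds form and one breaks. H7 leaves O7 and passes to N3, so N3-H7 forms and O7-H7 breaks. O8, the doubly bonded oxygen of the acid, attaches to C9, and C9-O8 is the new carbon-oxygen bond. N3-C9 drops to a single bond, and N3 in the product carries the methyl group, the former H7 and C9. On the acid's side the two oxygens exchange their roles: O8-C2 drops to a single bond, and C2-O7 rises to a double bond. In the product, C9 has three neighbours: N3, O8 and the nitrogen bearing the chlorophenyl group, to which it is doubly bonded. O8 links C9 to C2, and C2 keeps its methyl group.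

A solvent model enters by single points alone, on the geometries optimised in the gas phase; each barrier stands above the separated molecules; every barrier here is an electronic energy at B3LYP-D3(BJ)/def2-SVP. From a conductor-like polarizable continuum model of acetonitrile to the SMD (solvation model based on density) continuum model of acetonitrile this step's barrier goes from 6.2 kcal/mol to 7.0 kcal/mol; that makes a shift of +0.8 kcal/mol. With 69 steps of this class counted, this change of model moves the barrier by +0.8 kcal/mol in the median; +0.5 kcal/mol to +1.2 kcal/mol covers eight of ten steps; this step, itself counted, lies within that span. Should a further step of the class come up, add 0.8 kcal/mol to the value in the conductor-like model of acetonitrile, and the result estimates that step's barrier in the SMD model of acetonitrile; that estimate has a margin of 0.4 kcal/mol, the span's greatest distance from the median; the margin is as wide as the shift scatters in the class and says nothing of a model's accuracy. For the step at hand, 6.2 kcal/mol plus 0.8 kcal/mol gives 7.0 kcal/mol, the very value computed in the SMD model of acetonitrile, to the tenth; had nothing been added, 0.8 kcal/mol would lie between the two. On the same geometries the more reliable ωB97M-V/def2-TZVP puts this step's gas-phase barrier 7.0 kcal/mol higher than B3LYP-D3(BJ)/def2-SVP does.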